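`C1CC1[N+:6](=[CH2:2])[O-:8].CC[C:9]#[C:4]C(C)=O`

Start with what sits where. One molecule has a cyclopropyl group on N6, and N6 is double-bonded to the methylene carbon C2 and single-bonded to O8. N6 carries the formal positive charge and O8 the formal negative one. C2 has only hydrogens besides N6. The other molecule has a carbon-carbon triple bond, C9-C4, with an ethyl group on C9 and an acetyl group on C4. Neither end of that triple bond carries a hydrogen.

The reaction as drawn is `C1CC1[N+:6](=[CH2:2])[O-:8].CC[C:9]#[C:4]C(C)=O>>CC[C:9]1=[C:4](C(C)=O)[O:8][N:6](C2CC2)[CH2:2]1`. As drawn, from left to right, this step is a 1,3-dipolar cycloaddition of a nitrone to an alkyne.

Lay the two sides next to each other and the changes can be read off. C2 takes up a bond to C9, and O8 takes up a bond to C4, so two bonds form: C2-C9 and O8-C4. C2-N6 drops to a single bond, and C9-C4 is drawn as a double bond on the right-hand side. The ethyl, acetyl and cyclopropyl groups stay on the atoms they started on. The product holds a ring of five atoms, with the acetyl group on the carbon next to the ring oxygen.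

That ring is closed by two different bonds, one between two carbons and one between oxygen and carbon, and this leaves plain questions for the path. As for the terms of the calculation, the level is B3LYP-D3(BJ)/def2-SVP in the gas phase, the energies are given in electronic energy and a barrier is counted from the complex of the two partners, unless something else is named. Bond orders are Wiberg bond orders in the IAO basis.

Do C2-C9 and O8-C4 change together, or one after the other? Along the path C2-C9 changes before O8-C4. In numbers, C2-C9 has made half of its change by 37% of the stretch of the path in which the bonds change, and O8-C4 has made half of its change by 67% of that stretch.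

Where on the way does the transition state stand? The transition state comes at 34% of that stretch. Which of the two new bonds has come further there? C2-C9 is further along than O8-C4 at the transition state.

How high does the climb go? The calculation gives a barrier of 12.3 kcal/mol at B3LYP-D3(BJ)/def2-SVP in the gas phase, in electronic energy, above the complex of the two partners. Beside it stands a barrier of 16.8 kcal/mol at ωB97M-V/def2-TZVP//B3LYP-D3(BJ)/def2-SVP in the gas phase, in electronic energy, above the complex of the two partners.

Take the forming bonds C2-C9 and O8-C4 next: at 52% of the stretch of the path in which the bonds change, the electronic energy at B3LYP-D3(BJ)/def2-SVP in the gas phase is 7.8 kcal/mol above the complex of the two partners, with C2-C9 at 1.67 Å (bond order 0.78), O8-C4 at 2.25 Å (0.34).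

Now back to C4, the atom with the acetyl group, and its partner O8: at 99% of that stretch the energy is -18.9 kcal/mol, with C2-C9 at 1.53 Å (bond order 0.96), O8-C4 at 1.43 Å (0.96).

The path goes on beyond the point at 99% of that stretch: the energy there is still 20.3 kcal/mol above the minimum at the product end of the path. The step comes with a -39.2 kcal/mol reaction energy at B3LYP-D3(BJ)/def2-SVP in the gas phase, in electronic energy, between the minima at the two ends of the path.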